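`[NH:2](C(=O)[C@@H]1[C@H](NC(=[O:13])c2cc(cc(c2)O)O)CCCC1)[C@@H:6]1[O:9][C@@H:7]([CH3:12])[C@H:3]([C@@H:8]([OH:4])[C@@H:1]1[OH:10])[OH:11]`

The ring C7-C3-C8-C1-C6-O9 is the part that moves in this molecule: `[NH:2](C(=O)[C@@H]1[C@H](NC(=[O:13])c2cc(cc(c2)O)O)CCCC1)[C@@H:6]1[O:9][C@@H:7]([CH3:12])[C@H:3]([C@@H:8]([OH:4])[C@@H:1]1[OH:10])[OH:11]`. No bond forms or breaks: this is a tetrahydropyran ring passing out of its chair. O9 is the ring oxygen, and its neighbours in the ring are C7 and C6. The neural network potential OrbMol v2 yielded both geometries and energies. C7 carries the methyl group C12, while C3, C8 and C1 each carry a hydroxyl group, through O11, O4 and O10 in turn. C6 carries the amide nitrogen N2, which bears H2 and joins a carbonyl group attached to a cyclohexane ring. The adjacent carbon of that cyclohexane ring carries a second amide, whose carbonyl oxygen is O13 and whose carbonyl carbon is attached to a benzene ring bearing a pair of hydroxyl groups. H2 and O13 belong to the same side chain on C6, and they form the pair to follow during the motion.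

The drawing leaves several matters open. How do the substituents stand on the starting chair? Is this chair the lower of the two? What shape does the ring take when it leaves the chair? How far does the ring pucker on the way? Does H2 approach O13 as the ring folds? What does the motion cost in energy, and does the ring go on to the other chair?

In the chair, C12 on C7 is equatorial, O11 on C3 is axial, O4 on C8 is equatorial, O10 on C1 is equatorial and N2 on C6 is axial. Whether this chair is the lower of the two was not computed. A chair lies at the start and a twist-boat at the end. The potential was fitted to ωB97M-V/def2-TZVPD. The total pucker of the ring moves from 0.55 Å through 0.65 Å at the saddle point to 0.77 Å. In the chair the distance H2···O13 is 2.9 Å, at the transition state 2.2 Å, in the twist-boat 2.2 Å. The energies complete the walk along this path. Gas-phase electronic energy is meant, measured from the starting minimum. Leaving the chair takes a climb of 8.8 kcal/mol to the saddle point. The barrier rests on a single initial conformer. The twist-boat then faces a return barrier of 1.3 kcal/mol. The second minimum sits 7.5 kcal/mol above the first. The other chair lies beyond this step and was not computed.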